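Bonds to make and break in `O=[N+]([O-])c1cccc(/[CH:8]=[CH:9]/[CH2:6][SiH3:7])c1>>O=[N+]([O-])c1cccc([C@H:8]([CH:9]=[CH2:6])[SiH3:7])c1`: Si7-C8 forms and Si7-C6 breaks. The step drawn here, read from left to right, is a 1,3-silyl shift of an allylsilane. The reactant is a neutral benzene derivative with two substituents meta to each other: a nitro group, drawn with a positive nitrogen and a negative oxygen, and a three-carbon chain that ends in a silyl group. Starting from the ring, the chain runs C8, C9, C6, then Si7. C8 is bonded to the ring, bears one hydrogen and is double-bonded to C9, and this alkene is drawn E. C9 bears one hydrogen and is bonded to C6. C6 is a methylene carbon, and it holds Si7. Si7 carries three hydrogens, and Si7-C6 is its one bond to the carbon skeleton.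

C9 bonds to silicon on neither side of the arrow, yet both of its carbon-carbon bonds change: C9-C8 drops to a single bond and C6-C9 rises to a double bond. No hydrogen changes its atom: C8, C9 and C6 carry one, one and two hydrogens on both sides, and silicon keeps its three. The ring and the nitro group carry no reacting atom, and they are drawn the same on both sides. Reactant and product are isomers, with no second molecule involved.

New in the product are the bond from Si7 to C8 and the double bond between C9 and C6. C8 now bears the ring, a hydrogen, silicon and C9, which makes it a stereocentre, drawn as one enantiomer, and C6 is a terminal methylene end.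

Gas phase, electronic energies, barriers from the reactant at its lowest located minimum; the geometries come from B3LYP-D3(BJ)/def2-SVP. This step's barrier reads 47.4 kcal/mol at B3LYP-D3(BJ)/def2-SVP and 46.8 kcal/mol at ωB97M-V/def2-TZVP, a move by -0.6 kcal/mol. Its class, 135 steps computed alike, has a median of -1.4 kcal/mol for that change, with eight of ten from -2.7 kcal/mol to 0.0 kcal/mol: this step lies inside that span. A next step of this class computed alike: its barrier at B3LYP-D3(BJ)/def2-SVP plus the class's median, give or take 1.4 kcal/mol, is what to expect at ωB97M-V/def2-TZVP: it held in eight of ten or more of these steps. For this step too the sum came within the allowance: 46.0 kcal/mol, 0.8 kcal/mol from its barrier at ωB97M-V/def2-TZVP; taken as it is, the barrier at B3LYP-D3(BJ)/def2-SVP misses that at ωB97M-V/def2-TZVP by 0.6 kcal/mol; this step is itself among the 135 steps counted.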